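In `C[S@:1](=[O:8])[S:7][CH2:4]c1cccc([N+](=O)[O-])c1>>C[S:1][OH:8].O=[N+]([O-])c1cccc([CH:4]=[S:7])c1`, three drawn bonds are at stake: H4-O8 forms, H4-C4 breaks and S7-S1 breaks. S1 carries a methyl group and O8, S7 bridges S1 and C4, and C4 holds H4 and the benzene ring with its nitro group. H4 passes from C4 to O8, S1 and S7 part, and two separate molecules leave. On the product side C4-S7 rises to a double bond and S1-O8 drops to a single bond.

What kind of step is this? The step drawn here, read from left to right, is a syn elimination of a thiosulfinate over five centres, giving a thiocarbonyl compound and a sulfenic acid.

Where do the numbers for this step come from? The reacting atoms H4, C4, S7, S1 and O8 form a ring of five atoms at the saddle point. That saddle point and the minima on both sides of it were optimised at B3LYP-D3(BJ)/def2-SVP in gas phase, and every other level named below is a single point on those geometries.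

How high is the barrier at the level of the geometry itself? Unless something else is named, an energy here is an electronic energy at B3LYP-D3(BJ)/def2-SVP in the gas phase, and a barrier is counted from the minimum at the reactant end of the path. The step carries a barrier in electronic energy above the minimum at the reactant end of the path at B3LYP-D3(BJ)/def2-SVP in the gas phase that comes to 13.3 kcal/mol.

What do the single points give for the same saddle point? The first of them brings a barrier in electronic energy above the minimum at the reactant end of the path at B3LYP/6-31G(d)//B3LYP-D3(BJ)/def2-SVP in the gas phase that comes to 17.0 kcal/mol. The second yields a barrier in electronic energy above the minimum at the reactant end of the path at PBE0-D3(BJ)/def2-SVP//B3LYP-D3(BJ)/def2-SVP in the gas phase that comes to 13.0 kcal/mol. The third brings a barrier in electronic energy above the minimum at the reactant end of the path at ωB97M-V/def2-TZVP//B3LYP-D3(BJ)/def2-SVP in the gas phase that comes to 23.0 kcal/mol.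

How far apart do the two ends of the path lie? The geometry's own level has a reaction energy in electronic energy between the minima at the two ends of the path at B3LYP-D3(BJ)/def2-SVP in the gas phase that comes to 4.1 kcal/mol. The first single point gives a reaction energy in electronic energy between the minima at the two ends of the path at B3LYP/6-31G(d)//B3LYP-D3(BJ)/def2-SVP in the gas phase that comes to 7.7 kcal/mol. The second gives a reaction energy in electronic energy between the minima at the two ends of the path at PBE0-D3(BJ)/def2-SVP//B3LYP-D3(BJ)/def2-SVP in the gas phase that comes to 6.6 kcal/mol. The third gives a reaction energy in electronic energy between the minima at the two ends of the path at ωB97M-V/def2-TZVP//B3LYP-D3(BJ)/def2-SVP in the gas phase that comes to 14.6 kcal/mol.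

How far does each barrier stand from the one at the level of the geometry? Taking the single points in the same order, set against B3LYP-D3(BJ)/def2-SVP, B3LYP/6-31G(d)//B3LYP-D3(BJ)/def2-SVP raises the barrier, counted from the minimum at the reactant end of the path, by 3.7 kcal/mol, both in electronic energy in the gas phase. For the second of them, set against B3LYP-D3(BJ)/def2-SVP, PBE0-D3(BJ)/def2-SVP//B3LYP-D3(BJ)/def2-SVP moves the barrier, counted from the minimum at the reactant end of the path, by 0.3 kcal/mol, which counts as about the same, both in electronic energy in the gas phase. For the third, set against B3LYP-D3(BJ)/def2-SVP, ωB97M-V/def2-TZVP//B3LYP-D3(BJ)/def2-SVP raises the barrier, counted from the minimum at the reactant end of the path, by 9.7 kcal/mol, both in electronic energy in the gas phase.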